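`COC(=O)[C:5](C(=O)OC)([CH3:1])[O:7][CH:8]=[O:9]`

The carbon C5 of the reactant carries two ester groups, the methyl carbon C1 and the oxygen O7 of a formyloxy group, whose carbon C8 also bears the doubly bonded oxygen O9. H1 is one of the three hydrogens on C1. Labels on the reacting atoms mark the step: `COC(=O)[C:5](C(=O)OC)([CH3:1])[O:7][CH:8]=[O:9]>>COC(=O)[C:5](C(=O)OC)=[CH2:1].[O:7]=[CH:8][OH:9]`. As drawn, from left to right, this step is an ester pyrolysis (syn elimination of an acid from a carboxylic or carbonic ester). Reading across the arrow, H1 passes from C1 to O9: the H1-C1 bond breaks and the H1-O9 bond forms. The C5-O7 bond breaks in the same step. C1-C5 rises to a double bond, O7-C8 rises to a double bond, and C8-O9 drops to a single bond. Formic acid, `O=CO`, leaves, and `[CH2:1]=[C:5](C(=O)OC)C(=O)OC` remains, with both ester groups on C5. At the saddle point the reacting atoms form a ring of six atoms.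

That saddle point and the minima on both sides were optimised at B3LYP-D3(BJ)/def2-SVP; every other level named below is a single point on those structures. How high does the saddle point lie above the reactant, what separates the two sides in energy, and how far do these numbers differ from level to level? Here the level is B3LYP-D3(BJ)/def2-SVP in the gas phase, energies are told in electronic energy and a barrier is measured from the reactant at its lowest located minimum, save where something else is named. For the level of the optimisation, the calculation finds a barrier of 48.4 kcal/mol at B3LYP-D3(BJ)/def2-SVP in the gas phase, in electronic energy, above the reactant at its lowest located minimum. The two sides of the step are separated by a reaction energy of 17.7 kcal/mol at B3LYP-D3(BJ)/def2-SVP in the gas phase, in electronic energy, between the separate, relaxed molecules of the two sides.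

The first single point keeps the basis set of the optimisation and brings in another functional. It yields a barrier of 50.6 kcal/mol at PBE0-D3(BJ)/def2-SVP//B3LYP-D3(BJ)/def2-SVP in the gas phase, in electronic energy, above the reactant at its lowest located minimum. For the two sides there is a reaction energy of 20.6 kcal/mol at PBE0-D3(BJ)/def2-SVP//B3LYP-D3(BJ)/def2-SVP in the gas phase, in electronic energy, between the separate, relaxed molecules of the two sides. Set against the optimisation level, from B3LYP-D3(BJ)/def2-SVP to PBE0-D3(BJ)/def2-SVP//B3LYP-D3(BJ)/def2-SVP the barrier, counted from the reactant at its lowest located minimum, rises by 2.2 kcal/mol; both barriers are in electronic energy in the gas phase.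

The next level, M06-2X/6-31G(d), brings another functional and another basis set. What stands at the saddle point now? The computed value is a barrier of 59.6 kcal/mol at M06-2X/6-31G(d)//B3LYP-D3(BJ)/def2-SVP in the gas phase, in electronic energy, above the reactant at its lowest located minimum. Between the two sides lies a reaction energy of 23.2 kcal/mol at M06-2X/6-31G(d)//B3LYP-D3(BJ)/def2-SVP in the gas phase, in electronic energy, between the separate, relaxed molecules of the two sides. The shift reads off directly: from B3LYP-D3(BJ)/def2-SVP to M06-2X/6-31G(d)//B3LYP-D3(BJ)/def2-SVP the barrier, counted from the reactant at its lowest located minimum, rises by 11.2 kcal/mol; both barriers are in electronic energy in the gas phase.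

Two levels remain, ωB97X-D/6-311+G(d,p) and ωB97M-V/def2-TZVP. The first of them places the saddle point at a barrier of 53.1 kcal/mol at ωB97X-D/6-311+G(d,p)//B3LYP-D3(BJ)/def2-SVP in the gas phase, in electronic energy, above the reactant at its lowest located minimum. Its value for the two sides is a reaction energy of 13.2 kcal/mol at ωB97X-D/6-311+G(d,p)//B3LYP-D3(BJ)/def2-SVP in the gas phase, in electronic energy, between the separate, relaxed molecules of the two sides. In terms of the shift, from B3LYP-D3(BJ)/def2-SVP to ωB97X-D/6-311+G(d,p)//B3LYP-D3(BJ)/def2-SVP the barrier, counted from the reactant at its lowest located minimum, rises by 4.7 kcal/mol; both barriers are in electronic energy in the gas phase. The second of them places the saddle point at a barrier of 54.6 kcal/mol at ωB97M-V/def2-TZVP//B3LYP-D3(BJ)/def2-SVP in the gas phase, in electronic energy, above the reactant at its lowest located minimum. For the two sides it yields a reaction energy of 15.5 kcal/mol at ωB97M-V/def2-TZVP//B3LYP-D3(BJ)/def2-SVP in the gas phase, in electronic energy, between the separate, relaxed molecules of the two sides. On the same structures, from B3LYP-D3(BJ)/def2-SVP to ωB97M-V/def2-TZVP//B3LYP-D3(BJ)/def2-SVP the barrier, counted from the reactant at its lowest located minimum, rises by 6.2 kcal/mol; both barriers are in electronic energy in the gas phase.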